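Two bonds have to be made in `Br[C:7]#[N+:1][O-:2].CC(C)[C:4](C)=[CH2:5]>>CC(C)[C@@:4]1(C)[C:7](Br)=[N:1][O:2][CH2:5]1`: C7-C4 and O2-C5. Nothing is drawn as breaking outright. C4-C5 drops to a single bond, and C7-N1, drawn triple on the left, is drawn double on the right. As drawn, from left to right, this step is a 1,3-dipolar cycloaddition of a nitrile oxide to an alkene.

Reading the structures as a synthetic chemist, I start with the substituents. Bromine sits on C7, C4 carries a methyl and an isopropyl group, and C5 is a methylene end. C7 joins C4 and O2 joins C5, so a ring closes, and the product ring holds five atoms: C4, C7, N1, O2 and C5.

At the saddle point the reacting atoms form a ring of five atoms. That saddle point and the minima on both sides were optimised at B3LYP-D3(BJ)/def2-SVP, and every other level here is a single point on those same structures. How high is the barrier for this step? How far does the number differ from one level to another? Unless something else is named, barriers are counted from the separated molecules and given in electronic energy, in the gas phase, at B3LYP-D3(BJ)/def2-SVP.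

Take the shifts one level at a time. With B3LYP-D3(BJ)/def2-SVP as the reference, PBE0-D3(BJ)/def2-TZVP//B3LYP-D3(BJ)/def2-SVP gives a barrier, counted from the separated molecules, that is 2.9 kcal/mol higher, in electronic energy in the gas phase. For the remaining single point, with B3LYP-D3(BJ)/def2-SVP as the reference, ωB97X-D/def2-SVP//B3LYP-D3(BJ)/def2-SVP gives a barrier, counted from the separated molecules, that is 5.0 kcal/mol higher, in electronic energy in the gas phase.

Now for the barriers themselves, the figures a chemist copies into the notebook. One set of structures, the saddle point and the minima on both sides as optimised at B3LYP-D3(BJ)/def2-SVP, gives a barrier in electronic energy above the separated molecules in the gas phase of 6.6 kcal/mol at B3LYP-D3(BJ)/def2-SVP, 9.5 kcal/mol at PBE0-D3(BJ)/def2-TZVP and 11.6 kcal/mol at ωB97X-D/def2-SVP.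

The two ends of the step can be set against each other as well, product against starting pair. The calculation has a reaction energy that comes to -50.2 kcal/mol in electronic energy between the separate, relaxed molecules of the two sides at B3LYP-D3(BJ)/def2-SVP in the gas phase. The first single point on those minima yields a reaction energy that comes to -54.2 kcal/mol in electronic energy between the separate, relaxed molecules of the two sides at PBE0-D3(BJ)/def2-TZVP//B3LYP-D3(BJ)/def2-SVP in the gas phase. The second yields a reaction energy that comes to -56.2 kcal/mol in electronic energy between the separate, relaxed molecules of the two sides at ωB97X-D/def2-SVP//B3LYP-D3(BJ)/def2-SVP in the gas phase.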